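The forecaster had the two drawn structures, the list of bonds that change, the level of theory and the medium. It had no energy, no distance and no bond order from the calculation. What it saw was the allyl vinyl ether `Fc1cc(F)cc(/[CH:4]=[CH:7]/[O:9][CH2:8][CH:5]=[CH2:1])c1` going to the aldehyde `Fc1cc(F)cc([C@@H:4]([CH2:1][CH:5]=[CH2:8])[CH:7]=[O:9])c1`.

The drawings alone tell a good deal. C4 carries the difluorophenyl ring and is double-bonded to C7, which is joined to O9. O9 is joined to the methylene carbon C8, and the allyl chain runs on through C5 to the terminal carbon C1. In the product C4-C1 is a new bond, and O9-C8 is lost. C7-O9 rises to a double bond and gives the aldehyde group. C8-C5 rises to a double bond and becomes the new terminal alkene. C4-C7 drops to a single bond, and C5-C1 drops to a single bond. The reacting atoms make a ring of six at the transition state, in the chair shape. C4 ends up as a stereocentre bearing the aryl ring, the aldehyde group and the allyl group.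

From there the forecaster reasoned toward the look of the transition state. It expected the ether bond to be stretched considerably while the new carbon-carbon contact would still be long and weak. The forecaster argued that the aryl group on C4 should steady whatever radical or partial charge character develops at that end, and that this would favour a long contact there. The fluorines were thought to be mostly spectators. The forecaster reasoned that trading a carbon-carbon double bond and a carbon-oxygen single bond for a carbonyl group and a carbon-carbon single bond should release a good deal of free energy, so it expected an early transition state. For the barrier, the forecaster reasoned from the parent allyl vinyl ether, and it expected the aryl group to bring that value down somewhat by steadying the transition state.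

Now to the optimised structures, starting with the new carbon-carbon bond. The saddle point has C4-C1 at 2.39 Å at the transition state, against C4-C1 at 1.54 Å at the product end of the path. On this distance, the blind forecast of 2.25 Å for C4-C1 at the transition state came out 0.14 Å too short, which counts as a hit. The ether bond starts with O9-C8 at 1.43 Å at the reactant end of the path, and the saddle point shows O9-C8 at 1.96 Å at the transition state. The forecast of 1.90 Å for O9-C8 came out 0.06 Å too short, which counts as a hit.

Distances say where the atoms are; how much bonding is left between them is a separate question. For that, bond orders are Wiberg bond orders in the IAO basis and charges are IAO charges, at B3LYP-D3(BJ)/def2-SVP. Across the gap where the new bond closes, the calculation finds a C4-C1 bond order of 0.28 at the transition state, and across the parting ether bond an O9-C8 bond order of 0.40. Set against the whole change of each bond, C4-C1 stands at 28% of its change in bond order, while O9-C8 stands at 57% of its change in bond order. As a mean, on average the two forming and breaking bonds stand at 43% of their change in bond order. Regarding the place of the saddle point along the path: the blind forecast that the transition state would be early does not hold: the transition state is central.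

What remains is the energy. As the convention, the level is ωB97M-V/def2-TZVP//B3LYP-D3(BJ)/def2-SVP in the gas phase and the energies are given in free energy (harmonic, 1 atm), unless something else is named; a barrier is counted from the minimum at the reactant end of the path. The product side comes with a reaction energy in free energy (harmonic, 1 atm) between the minima at the two ends of the path at ωB97M-V/def2-TZVP//B3LYP-D3(BJ)/def2-SVP in the gas phase that comes to -13.8 kcal/mol. The climb to the chair saddle point comes out as a barrier of 32.3 kcal/mol in free energy (harmonic, 1 atm) above the minimum at the reactant end of the path at ωB97M-V/def2-TZVP//B3LYP-D3(BJ)/def2-SVP in the gas phase. Against that figure, the blind forecast of 27.0 kcal/mol for the barrier in free energy (harmonic, 1 atm) above the minimum at the reactant end of the path at ωB97M-V/def2-TZVP//B3LYP-D3(BJ)/def2-SVP in the gas phase came out 5.3 kcal/mol too low.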